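How does this ylide turn into the product, and where on the way does the transition state lie?

That is worth taking slowly, one atom at a time. Let us start at the reactant end of the path, with the step as drawn: `C[C:10]#[N+:8][C-:2](c1ccc(C#N)cc1)/[CH:3]=[C:1](/C)[CH3:6]>>C/[CH:10]=[N:8]/[C:2](c1ccc(C#N)cc1)=[CH:3]\[C:1](C)=[CH2:6]`. The step drawn here, read from left to right, is a [1,6] shift of hydrogen from a methyl group, cis to the dipole on the far carbon of the vinyl group, to the nitrile carbon of a C-vinyl nitrile ylide, giving a 2-azatriene.

Read the left side atom by atom. The reactant is `C[C:10]#[N+:8][C-:2]([CH:3]=[C:1](C)[CH3:6])c1ccc(C#N)cc1`. C10 carries a methyl group and a triple bond to N8, and N8 bears the formal positive charge. C2 bears the formal negative charge; it is bonded to N8, to C3 and to a benzene ring with a cyano group in the para position. C3 is joined by a double bond to C1, and C1 carries two methyl groups. One of those methyl groups is C6, and H6 is one of its three hydrogens.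

Now read the right side of the arrow. The former H6 sits on C10, and C10 is doubly bonded to N8. Neither N8 nor C2 carries a formal charge, and C6 is a methylene end. The ring and its cyano group have the same bonds on both sides, and so does the other methyl group on C1.

So the drawn change is this: H6-C6 breaks and H6-C10 forms, in the same step. C6-C1 rises to a double bond, C3-C2 rises to a double bond, and C1-C3 drops to a single bond. The chain that links the two ends of the shift runs C6, C1, C3, C2, N8, C10.

For the energies to come, unless something else is named, an energy here is an electronic energy at B3LYP-D3(BJ)/def2-SVP in the gas phase and a barrier is counted from the minimum at the reactant end of the path. Bond orders are Wiberg bond orders in the IAO basis.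

Take H6 with C6 and C10. In the calculation, once 4% of the stretch of the path in which the bonds change lies behind, the electronic energy at B3LYP-D3(BJ)/def2-SVP in the gas phase has come to 4.7 kcal/mol above the minimum at the reactant end of the path; H6-C10 measures 2.04 Å (bond order 0.06), H6-C6 measures 1.12 Å (0.89).

Now turn to H6-C10 and H6-C6. On the computed path, once 50% of that stretch lies behind, the energy has come to 10.8 kcal/mol; H6-C10 measures 1.49 Å (bond order 0.32), H6-C6 measures 1.25 Å (0.61).

By the calculation, the path goes on beyond the point at 50% of that stretch: the energy there is still 26.0 kcal/mol above the minimum at the product end of the path. The step has a reaction energy of -15.2 kcal/mol at B3LYP-D3(BJ)/def2-SVP in the gas phase, in electronic energy, between the minima at the two ends of the path.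

Where does the transition state lie? The transition state comes at 53% of the stretch of the path in which the bonds change.

How far have the bond changes come there? Judged by how far the bond changes have come at the transition state, 43% on average (under 40% early, over 60% late), the transition state is central; the per cent of the stretch says where it lies on the way, which is another measure. Along the path the bonds change in one stage.

How high does the transition state stand? The calculation gives a barrier of 11.0 kcal/mol at B3LYP-D3(BJ)/def2-SVP in the gas phase, in electronic energy, above the minimum at the reactant end of the path. Beside it stands a barrier of 14.4 kcal/mol at ωB97M-V/def2-TZVP//B3LYP-D3(BJ)/def2-SVP in the gas phase, in electronic energy, above the minimum at the reactant end of the path.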